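Groups first, straight off the drawing: `C[N:7]=[N+:3]=[N-:8].Fc1cc(F)cc(C[C:2]#[CH:4])c1>>C[n:7]1[n:3][n:8][c:2](Cc2cc(F)cc(F)c2)[cH:4]1`. On the azide, N7 carries a methyl group, and that methyl is the sole substituent on the three-nitrogen chain N7, N3, N8. N3 in the middle bears the formal positive charge. N8 at the outer end bears the formal negative charge and is attached to nothing but N3. On the alkyne, C4 is the terminal carbon and carries one hydrogen. C2, its partner in the triple bond, carries a methylene group, and that methylene links to a phenyl ring with a fluorine on each of the two positions meta to it. In the reaction, the two ends of the azide chain meet the two alkyne carbons: N7 bonds to C4 as N7-C4 forms, and N8 bonds to C2 as N8-C2 forms. Two bonds form, and none is drawn as breaking outright. What is new in the product is a five-membered triazole ring, running N7, N3, N8, C2, C4 and back to N7, with no formal charge left on N3 or N8 and no triple bond left between the carbons. C4 now bears a ring nitrogen beside its hydrogen, and C2 a ring nitrogen beside its methylene.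

A card (the numbers of one class's reactions, counted together) of this reaction's class rests on 37 reactions that we have computed ourselves; each is, as drawn, a 1,3-dipolar cycloaddition of an azide to an alkyne; these reactions all pair an azide with a terminal alkyne; of each the card counts the path that bonds the substituted carbon of the alkyne to the terminal nitrogen of the azide. Among the card's reactions the group on the azide's nitrogen and the group on the methylene carbon beside a terminal triple bond change; that is all in which they differ as drawn. All energies here are electronic, at ωB97M-V/def2-TZVP//B3LYP-D3(BJ)/def2-SVP in the gas phase, and a barrier is measured from the separated molecules. The barriers on the card centre on a median of 19.4 kcal/mol and, for eight of ten, stay between 17.6 kcal/mol and 20.5 kcal/mol. For a member left out, the estimate by the others' median lies 0.8 kcal/mol from its calculated barrier on the mean; it comes within two kcal/mol for 89% of the members. For this reaction the estimate, the median of the other members, is 19.4 kcal/mol. Computed, this reaction's barrier comes to 20.1 kcal/mol. Of the card's barriers eight in ten fill a range, and this one lies inside it. The estimate missed by 0.7 kcal/mol, too low; that is about as large as the card's mean error of 0.8 kcal/mol. At the saddle point, for N7-C4 eight of ten of the card's reactions have 2.15 Å to 2.21 Å, the card estimates 2.18 Å, and the calculation gives 2.19 Å; for N8-C2 eight of ten of the card's reactions have 2.17 Å to 2.24 Å, the card estimates 2.20 Å, and the calculation gives 2.20 Å. The two forming bonds are equally long to within 0.03 Å, in the estimate and in the calculation.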